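`C[C:8]1=[N+:1]([O-:5])CCC1.C/[CH:7]=[CH:2]\C=O`

How high is the barrier of this step, and how far does the number differ from one level of theory to another?

Let us start with the drawn structures. In the five-membered ring of the first molecule, C8 carries a methyl group and is double-bonded to N1; N1 bears the positive charge and also carries O5, which bears the negative charge. In the second molecule, C2 carries a formyl group and C7 carries a methyl group, and these two atoms share the double bond. The whole step reads `C[C:8]1=[N+:1]([O-:5])CCC1.C/[CH:7]=[CH:2]\C=O>>C[C@@:8]12CCC[N:1]1[O:5][C@@H:7](C)[C@H:2]2C=O`.

The step drawn here, read from left to right, is a 1,3-dipolar cycloaddition of a nitrone to an alkene.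

Two bonds form: C8-C2 and O5-C7. C8-N1 drops to a single bond, and C2-C7 drops to a single bond.

The saddle point and the minima on both sides were optimised at B3LYP-D3(BJ)/def2-SVP, and every other level in this answer is a single point on those geometries. The saddle point is exo, with the formyl C=O s-trans to the reacting C2-C7 double bond. Two questions are open. How high is the barrier at each level? And how far does each value lie from the value at the geometry's own level?

For the numbers, unless something else is named, an energy here is an electronic energy at B3LYP-D3(BJ)/def2-SVP in the gas phase and a barrier is counted from the separated molecules. The calculation gives the step a barrier of 3.8 kcal/mol above the separated molecules, in electronic energy at B3LYP-D3(BJ)/def2-SVP in the gas phase.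

Begin the single points with the basis set of the optimisation, which yields a barrier of 14.3 kcal/mol above the separated molecules, in electronic energy at B3LYP/def2-SVP//B3LYP-D3(BJ)/def2-SVP in the gas phase. Change the basis set, and the step shows a barrier of 8.1 kcal/mol above the separated molecules, in electronic energy at B3LYP-D3(BJ)/def2-TZVP//B3LYP-D3(BJ)/def2-SVP in the gas phase. Change the functional on that basis set, and the answer is a barrier of 5.4 kcal/mol above the separated molecules, in electronic energy at PBE0-D3(BJ)/def2-TZVP//B3LYP-D3(BJ)/def2-SVP in the gas phase. The two remaining single points share another functional, and they give a barrier of 6.8 kcal/mol above the separated molecules, in electronic energy at ωB97X-D/6-311+G(d,p)//B3LYP-D3(BJ)/def2-SVP in the gas phase and a barrier of 8.7 kcal/mol above the separated molecules, in electronic energy at ωB97X-D/def2-TZVP//B3LYP-D3(BJ)/def2-SVP in the gas phase.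

Now turn to the product side of the step. The geometry's own level assigns a -20.2 kcal/mol reaction energy between the separate, relaxed molecules of the two sides, in electronic energy at B3LYP-D3(BJ)/def2-SVP in the gas phase. The single point on the same basis set gives a -10.5 kcal/mol reaction energy between the separate, relaxed molecules of the two sides, in electronic energy at B3LYP/def2-SVP//B3LYP-D3(BJ)/def2-SVP in the gas phase. The next two levels give a -14.6 kcal/mol reaction energy between the separate, relaxed molecules of the two sides, in electronic energy at B3LYP-D3(BJ)/def2-TZVP//B3LYP-D3(BJ)/def2-SVP in the gas phase and a -23.0 kcal/mol reaction energy between the separate, relaxed molecules of the two sides, in electronic energy at PBE0-D3(BJ)/def2-TZVP//B3LYP-D3(BJ)/def2-SVP in the gas phase. The remaining two give a -24.8 kcal/mol reaction energy between the separate, relaxed molecules of the two sides, in electronic energy at ωB97X-D/6-311+G(d,p)//B3LYP-D3(BJ)/def2-SVP in the gas phase and a -22.9 kcal/mol reaction energy between the separate, relaxed molecules of the two sides, in electronic energy at ωB97X-D/def2-TZVP//B3LYP-D3(BJ)/def2-SVP in the gas phase.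

That leaves the second question, and we take the barriers in the same order. Beginning on the basis set of the optimisation, with B3LYP-D3(BJ)/def2-SVP as the reference, B3LYP/def2-SVP//B3LYP-D3(BJ)/def2-SVP gives a barrier, counted from the separated molecules, that is 10.5 kcal/mol higher, in electronic energy in the gas phase. For the next level, with B3LYP-D3(BJ)/def2-SVP as the reference, B3LYP-D3(BJ)/def2-TZVP//B3LYP-D3(BJ)/def2-SVP gives a barrier, counted from the separated molecules, that is 4.3 kcal/mol higher, in electronic energy in the gas phase. Then, with B3LYP-D3(BJ)/def2-SVP as the reference, PBE0-D3(BJ)/def2-TZVP//B3LYP-D3(BJ)/def2-SVP gives a barrier, counted from the separated molecules, that is 1.6 kcal/mol higher, in electronic energy in the gas phase. Of the remaining pair, with B3LYP-D3(BJ)/def2-SVP as the reference, ωB97X-D/6-311+G(d,p)//B3LYP-D3(BJ)/def2-SVP gives a barrier, counted from the separated molecules, that is 3.0 kcal/mol higher, in electronic energy in the gas phase. And for the last level, with B3LYP-D3(BJ)/def2-SVP as the reference, ωB97X-D/def2-TZVP//B3LYP-D3(BJ)/def2-SVP gives a barrier, counted from the separated molecules, that is 4.9 kcal/mol higher, in electronic energy in the gas phase.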